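`C[N+:8](=[CH2:7])[N-:1]C(=O)C(F)(F)F.CO[C:4](C)=[CH2:6]`

Start with the two molecules as drawn. In the first, C7 is a methylene end on N8, N8 carries a methyl group and the formal plus charge, and N1 next to it carries the formal minus charge and the trifluoroacetyl group. In the second, C4 holds a methoxy group and a methyl group, and C6 is the methylene end of the double bond. The step is written `C[N+:8](=[CH2:7])[N-:1]C(=O)C(F)(F)F.CO[C:4](C)=[CH2:6]>>CO[C@@:4]1(C)[CH2:7][N:8](C)[N:1](C(=O)C(F)(F)F)[CH2:6]1`. The step drawn here, read from left to right, is a 1,3-dipolar cycloaddition of an azomethine imine to an alkene.

C7-C4 forms and N1-C6 forms. C7-N8 drops to a single bond, and C4-C6 drops to a single bond. The product is a five-membered ring. The saddle point between the two ends has the exo shape. Endo and exo go by the alkene's methyl group here, and not by its ether group.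

How high is the climb to that saddle point? From where is it counted? How far does the figure move with the level of theory and with the medium?

For the figures that come, barriers are counted from the separated molecules; unless something else is named they are given in electronic energy, in the gas phase, at ωB97M-V/def2-TZVP//B3LYP-D3(BJ)/def2-SVP. On that count the calculation arrives at a barrier in electronic energy above the separated molecules at ωB97M-V/def2-TZVP//B3LYP-D3(BJ)/def2-SVP in the gas phase that comes to 20.2 kcal/mol.

The two partners also meet in a complex, and that complex is a second place to count from. This zero gives a barrier in electronic energy above the complex of the two partners at ωB97M-V/def2-TZVP//B3LYP-D3(BJ)/def2-SVP in the gas phase that comes to 23.5 kcal/mol. The gap between the two zeros can also be read at the level used for the geometries. Counted from the complex of the two partners the barrier in electronic energy at B3LYP-D3(BJ)/def2-SVP in the gas phase is 6.1 kcal/mol higher than counted from the separated molecules. One caution: in a basis of this size each partner borrows the other's basis functions once the two are close, which lowers the complex and the transition state by a few kcal/mol against the separated molecules (basis-set superposition).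

Now keep the geometries and change the level of theory. The barrier in electronic energy above the separated molecules in the gas phase, always with the saddle point and the minima on both sides as optimised at B3LYP-D3(BJ)/def2-SVP, comes to 13.2 kcal/mol at B3LYP-D3(BJ)/def2-SVP, 18.8 kcal/mol at B3LYP-D3(BJ)/def2-TZVP, 21.1 kcal/mol at M06-2X/def2-TZVP, 18.8 kcal/mol at ωB97X-D/6-311+G(d,p) and 20.2 kcal/mol at ωB97M-V/def2-TZVP.

Each of these can be set against the geometry's own level. The first comparison is this: from B3LYP-D3(BJ)/def2-SVP to B3LYP-D3(BJ)/def2-TZVP//B3LYP-D3(BJ)/def2-SVP the barrier, counted from the separated molecules, rises by 5.6 kcal/mol; both barriers are in electronic energy in the gas phase. Next comes a second functional: from B3LYP-D3(BJ)/def2-SVP to M06-2X/def2-TZVP//B3LYP-D3(BJ)/def2-SVP the barrier, counted from the separated molecules, rises by 7.9 kcal/mol; both barriers are in electronic energy in the gas phase. The third comparison runs the same way: from B3LYP-D3(BJ)/def2-SVP to ωB97X-D/6-311+G(d,p)//B3LYP-D3(BJ)/def2-SVP the barrier, counted from the separated molecules, rises by 5.6 kcal/mol; both barriers are in electronic energy in the gas phase.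

The medium comes next, with two solvents and two continuum models for each. For the first solvent, at B3LYP-D3(BJ)/def2-SVP, in electronic energy, a conductor-like polarizable continuum model of acetonitrile in place of the gas phase raises the barrier, counted from the separated molecules, by 3.7 kcal/mol. Beside that stands its second model: at B3LYP-D3(BJ)/def2-SVP, in electronic energy, the SMD (solvation model based on density) continuum model of acetonitrile in place of the gas phase raises the barrier, counted from the separated molecules, by 3.2 kcal/mol. For the second solvent, at B3LYP-D3(BJ)/def2-SVP, in electronic energy, a conductor-like polarizable continuum model of toluene in place of the gas phase raises the barrier, counted from the separated molecules, by 2.0 kcal/mol. Its second model completes the set: at B3LYP-D3(BJ)/def2-SVP, in electronic energy, the SMD (solvation model based on density) continuum model of toluene in place of the gas phase raises the barrier, counted from the separated molecules, by 1.5 kcal/mol.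

What remains is where the step leads. The ring closure brings a -29.8 kcal/mol reaction energy in electronic energy between the minima at the two ends of the path at B3LYP-D3(BJ)/def2-SVP in the gas phase. The same path shows a -33.6 kcal/mol reaction energy in electronic energy between the minima at the two ends of the path at ωB97M-V/def2-TZVP//B3LYP-D3(BJ)/def2-SVP in the gas phase.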